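`Fc1ccc([C:7]#[N+:4][O-:5])cc1.C[C:1](F)=[CH2:8]>>C[C@:1]1(F)[O:5][N:4]=[C:7](c2ccc(F)cc2)[CH2:8]1`

`FC(F)(F)[C:7]#[N+:4][O-:5].C[C:1](F)=[CH2:8]>>C[C@@:1]1(F)[O:5][N:4]=[C:7](C(F)(F)F)[CH2:8]1`

Taken from left to right as drawn, the one reaction is a 1,3-dipolar cycloaddition of a nitrile oxide to an alkene and so is the other.

The one change between the two reactions sits on C7: the 4-fluorophenyl member carries a 4-fluorophenyl group there, the trifluoromethyl member a trifluoromethyl group. On the left-hand side of each stand two molecules. One is the nitrile oxide, a chain of C7, N4 and O5 with a triple bond C7-N4, a formal plus charge on N4 and a formal minus charge on O5. The other, the same in both members, is an alkene with a fluorine and a methyl group on C1 and a methylene end at C8. On the right-hand side of each stands one molecule, a ring of five atoms: O5, N4, C7, C8 and C1. The right-hand side has two bonds that the left-hand side has not: C7-C8 and O5-C1. No atom pair bonded on the left is parted on the right. C8-C1 drops to a single bond, C7-N4 is a double bond in place of the triple bond, and the formal charges are gone. The changed group is bonded to C7 on both sides, directly on an atom whose bonds change: on the left, C7 is the end of the nitrile oxide; on the right, C7 is the ring carbon joined to C8 and double-bonded to N4.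

Lower means further towards the negative; at 1.0 kcal/mol or less apart, two reaction energies are too close to call; reactants and products keep the structures optimised at B3LYP-D3(BJ)/def2-SVP, at whichever level their energy is computed; one definition serves both members: right-hand side less left-hand side, taken between the separate, relaxed molecules of the two sides; gas phase and electronic energy are common to the four reaction energies.

Taken at M06-2X/def2-TZVP, the reaction energy is -53.9 kcal/mol in the 4-fluorophenyl member's case and -60.7 kcal/mol in the trifluoromethyl member's; the trifluoromethyl member's reaction energy is the lower of the two, by 6.8 kcal/mol.

For the reaction energy at ωB97M-V/def2-TZVP the calculation returns -58.1 kcal/mol for the 4-fluorophenyl member and -63.7 kcal/mol for the trifluoromethyl member; the trifluoromethyl member's reaction energy is the lower of the two, by 5.6 kcal/mol.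

The trifluoromethyl member's reaction energy less the 4-fluorophenyl member's equals the energy of an exchange on paper, in which the trifluoromethyl member's reaction runs forwards and the 4-fluorophenyl member's backwards.

The shifts from M06-2X/def2-TZVP to ωB97M-V/def2-TZVP are -4.2 kcal/mol (the 4-fluorophenyl member) and -3.0 kcal/mol (the trifluoromethyl member); that takes the difference from -6.8 kcal/mol to -5.6 kcal/mol: a change of 1.2 kcal/mol.

For this class the count runs over 865 pairs, which draw on 961 reactions: the median shift of a reaction energy is 4.3 kcal/mol in size, the median change of a difference 0.3 kcal/mol; eight in ten differences change by 0.7 kcal/mol or less; ranking is possible at M06-2X/def2-TZVP for 595 pairs: at ωB97M-V/def2-TZVP the ranking comes out the same in 561, opposite in none, too close to call in 34; that count includes this pair.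

For one more pair from the class, take the difference at ωB97M-V/def2-TZVP to be its value at M06-2X/def2-TZVP: within 0.7 kcal/mol of that value eight times out of ten; the ranking is kept in 561 of 595 ranked pairs; for a single reaction energy the median shift is 4.3 kcal/mol, two times the difference's 0.3 kcal/mol or more; the 0.7 kcal/mol reflects how the differences scatter, not how accurate either level is.

In this pair the difference changes by 1.2 kcal/mol, outside the rule's 0.7 kcal/mol; and the trifluoromethyl member keeps the lower reaction energy from M06-2X/def2-TZVP to ωB97M-V/def2-TZVP.

How often such an estimate holds was counted on some computed cases of the class; for further cases it may hold less often.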